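Three bonds change in `Br[Si:7]Br.CC[SiH3:3]>>CC[SiH2:3][SiH:7](Br)Br`: Si7-Si3 forms, Si7-H3 forms, Si3-H3 breaks. I read the drawing atom by atom. Si3 carries an ethyl group, H3 and two further hydrogens. Si7 starts with two bonds and ends with four. Si3 trades H3 for Si7 and stays at four bonds. H3 ends on Si7.

As drawn, from left to right, this step is an insertion of a silylene into the Si-H bond of a hydrosilane. The silylene in this step bears two bromine atoms on its silicon.

I have the structures. Now the questions. How high is the saddle point between these two molecules and the product? How far does that height move from one kind of energy to the next? Which number do I mean when I say the barrier?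

I fix my convention now: unless something else is named, barriers are counted from the separated molecules and given in electronic energy, in the gas phase, at ωB97M-V/def2-TZVP//B3LYP-D3(BJ)/def2-SVP.

I start at the bottom of the ladder, with the bare electronic energy. The saddle point has a barrier of 13.1 kcal/mol at ωB97M-V/def2-TZVP//B3LYP-D3(BJ)/def2-SVP in the gas phase, in electronic energy, above the separated molecules. Zero-point energy is the vibrational energy that a molecule keeps even in its ground state. I bring that term in and write down a barrier of 13.2 kcal/mol at ωB97M-V/def2-TZVP//B3LYP-D3(BJ)/def2-SVP in the gas phase, in electronic energy with zero-point energy, above the separated molecules. My next rung is a barrier of 12.9 kcal/mol at ωB97M-V/def2-TZVP//B3LYP-D3(BJ)/def2-SVP in the gas phase, in enthalpy, above the separated molecules. Free energy is the rung I take now. The harmonic treatment gives a barrier of 24.4 kcal/mol at ωB97M-V/def2-TZVP//B3LYP-D3(BJ)/def2-SVP in the gas phase, in free energy (harmonic, 1 atm), above the separated molecules. Next I switch the treatment of the low modes and get a barrier of 25.4 kcal/mol at ωB97M-V/def2-TZVP//B3LYP-D3(BJ)/def2-SVP in the gas phase, in free energy (low modes after Grimme, 1 atm), above the separated molecules.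

The standard state is the last thing I turn. I go back to the harmonic treatment and note a barrier of 22.5 kcal/mol at ωB97M-V/def2-TZVP//B3LYP-D3(BJ)/def2-SVP in the gas phase, in free energy (harmonic, 1 M), above the separated molecules. Then I take the low modes again and commit to a barrier of 23.5 kcal/mol at ωB97M-V/def2-TZVP//B3LYP-D3(BJ)/def2-SVP in the gas phase, in free energy (low modes after Grimme, 1 M), above the separated molecules. Each of these numbers belongs to one and the same saddle point.

Now the other end of the path, the product `CC[SiH2][SiH](Br)Br`. The step has a reaction energy of -26.7 kcal/mol at B3LYP-D3(BJ)/def2-SVP in the gas phase, in electronic energy, between the minima at the two ends of the path. The path shows a reaction energy of -28.4 kcal/mol at ωB97M-V/def2-TZVP//B3LYP-D3(BJ)/def2-SVP in the gas phase, in electronic energy, between the minima at the two ends of the path.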